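Picture yourself in the forecaster's seat. What could it see? Only the two drawn molecules, the bonds that change, and the question asked. No energy, no length and no bond order of the calculation lay before it. Here is the reaction with its labels: `FC(F)(F)c1ccc([N:4]=[N+:9]=[N-:3])cc1.N#C[CH:5]=[CH2:8]>>N#C[C@@H:5]1[N:4](c2ccc(C(F)(F)F)cc2)[N:9]=[N:3][CH2:8]1`. To fix names, partner A is `[N-:3]=[N+:9]=[N:4]c1ccc(C(F)(F)F)cc1`, which bears N3, N4 and N9, and partner B is `[CH2:8]=[CH:5]C#N`, which bears C5 and C8.

Read the drawing with me. The three nitrogens stand in a chain, N4 on the ring that carries the trifluoromethyl group, N9 in the middle, N3 at the open end. In the other molecule C5 carries the cyano group and C8 is a plain methylene end. N4-C5 forms and N3-C8 forms, so a ring closes.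

How did the forecaster get to its guesses? The forecaster reasoned that the cyano group would make the alkene the taker of electrons from the filled orbital of the nitrogen chain. It expected the weight of the alkene's empty orbital to lie on C8 and, mistakenly, that of the chain's filled orbital on N3 (in an azide that weight is larger on the substituted nitrogen, here N4). From this the forecaster inferred that N3-C8 should be the shorter contact at the saddle point and that N4-C5 should be the longer one. For the barrier, the forecaster argued that the nitrogen chain would have to bend and that this bending would be costly. It also thought that the trifluoromethyl group would make the reaction somewhat harder. As to the look of the saddle point, the forecaster judged that the product would be only moderately stabilised, and it concluded that the transition state should be central.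

Now to the calculation, beginning with the geometry. In the ring of five reacting atoms, the optimised saddle point has an N4-C5 distance of 2.19 Å at the transition state. On this contact, the forecast of 2.32 Å for N4-C5 was 0.13 Å too long, which counts as a hit. What about the other new bond? For it you find an N3-C8 distance of 1.99 Å. The forecast of 2.12 Å for N3-C8 was 0.13 Å too long, which counts as a hit.

Next you want to know what the climb costs, and for that you need a convention: the level is B3LYP-D3(BJ)/def2-TZVP//B3LYP-D3(BJ)/def2-SVP in the gas phase and the energies are given in electronic energy, unless something else is named; a barrier is counted from the complex of the two partners. You can split the climb between the two molecules: the 23.1 kcal/mol of electronic energy to distort partner A, the 8.0 kcal/mol of electronic energy to distort partner B and the electronic interaction energy of -17.8 kcal/mol between them add up to the barrier of 13.3 kcal/mol in electronic energy above the separated molecules at B3LYP-D3(BJ)/def2-SVP in the gas phase. How high is the barrier from the complex? The computed answer is a 20.9 kcal/mol barrier in electronic energy above the complex of the two partners at B3LYP-D3(BJ)/def2-TZVP//B3LYP-D3(BJ)/def2-SVP in the gas phase. Set against that value, the blind forecast of 19.5 kcal/mol for the barrier in electronic energy above the complex of the two partners at B3LYP-D3(BJ)/def2-TZVP//B3LYP-D3(BJ)/def2-SVP in the gas phase was 1.4 kcal/mol too low, which counts as a hit.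

One question is left: how far along has the bonding come at the saddle point? A word on definitions: the charges are IAO charges and the bond orders are of Wiberg's kind, in the IAO basis, at B3LYP-D3(BJ)/def2-SVP. Taking the new bonds one by one, N4-C5 has covered 32% of the way to its product bond order at the transition state, and N3-C8 has covered 46% of the way to its product bond order. Over both of them, the two forming bonds have made 39% of their change in bond order on average. As for where the saddle point lies along the path, the blind forecast that the transition state would be central does not hold: this is an early transition state.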